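Bonds to track in `COC[C:7]1([C:2](=[O:1])[N-:5][Cl:4])CC1>>COC[C:7]1([N:5]=[C:2]=[O:1])CC1.[Cl-:4]`: C7-N5 forms, C7-C2 breaks, N5-Cl4 breaks. The step drawn here, read from left to right, is a Hofmann rearrangement of an N-haloamide anion to an isocyanate and a halide ion.

Reading the left side: the molecule holds a three-membered carbon ring. C7 belongs to that ring, and it also carries the methoxymethyl group and the carbonyl carbon C2. N5 stands on C2, holds Cl4 and bears the formal negative charge. Going to the right side, C7 has to move from C2 over to N5, taking the ring and the methoxymethyl group with it, and the chlorine leaves as chloride. C2 ends up between N5 and O1, and C2-N5 rises to a double bond.

Open points for later me. Does N5-Cl4 go first and leave something behind with C7 still on C2, or is this one passage over one saddle point? Does C7 let go of C2 at the pace it binds N5? Where does the negative charge travel? How high is the climb, and where does it all end?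

On the passage itself: the path has a single stage. The optimised saddle point has 2.03 Å for C7-N5 and 1.65 Å for C7-C2 and 2.44 Å for N5-Cl4 at the transition state. For reference, the path starts from C7-C2 at 1.53 Å at the reactant end of the path and N5-Cl4 at 1.81 Å, and it ends with C7-N5 at 1.42 Å at the product end of the path.

Bond orders next. Charges are IAO charges and bond orders are Wiberg bond orders in the IAO basis. How far has each of the three bonds come? Take the two bonds at C7: C7-N5 stands at 28% of its change in bond order at the transition state, and C7-C2 stands at 32% of its change in bond order. Along the path C7-C2 and C7-N5 change together. On the chlorine side, N5-Cl4 stands at 66% of its change in bond order at the transition state, and the bond order of C7-C2 at the transition state, 0.63, is larger than that of N5-Cl4, 0.31. As for the sequence, along the path N5-Cl4 changes before C7-C2, and along the path C7-N5 lags behind N5-Cl4. Around C2, the saddle point carries a bond order of 1.68 for C2-N5 at the transition state and a bond order of 1.57 for C2-O1. Where does that put the saddle point between the two ends? On average the three forming and breaking bonds stand at 42% of their change in bond order, and the transition state is central.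

Now the charge. Which atom takes it up as chlorine departs? The path opens with Cl4 with a charge of -0.14 e at the reactant end of the path, next to N5 with a charge of -0.54 e. Then comes Cl4 with a charge of -0.73 e at the transition state, next to N5 with a charge of -0.32 e.

Now the climb. Unless something else is named, barriers are counted from the reactant at its lowest located minimum and given in electronic energy, in a conductor-like polarizable continuum model of water, at B3LYP-D3(BJ)/ma-def2-SVP (with p functions on hydrogen); the geometries were optimised in that medium too. In the calculation, with the saddle point and the minima on both sides kept as optimised at B3LYP-D3(BJ)/ma-def2-SVP (with p functions on hydrogen), the barrier in electronic energy above the reactant at its lowest located minimum in a conductor-like polarizable continuum model of water comes to 14.8 kcal/mol at B3LYP-D3(BJ)/ma-def2-SVP (with p functions on hydrogen), 16.6 kcal/mol at B3LYP-D3(BJ)/def2-TZVP, 20.1 kcal/mol at PBE0-D3(BJ)/def2-TZVP and 20.9 kcal/mol at ωB97X-D/def2-TZVP. How much of that depends on the surrounding medium? Computed on the same structures, going from the gas phase to a conductor-like polarizable continuum model of water at B3LYP-D3(BJ)/ma-def2-SVP (with p functions on hydrogen), both on the geometries optimised in a conductor-like polarizable continuum model of water, in electronic energy, lowers the barrier, counted from the reactant at its lowest located minimum, by 7.7 kcal/mol. And the end of the step? The two sides of the drawing are separated by a reaction energy of -46.1 kcal/mol in electronic energy between the separate, relaxed molecules of the two sides at B3LYP-D3(BJ)/ma-def2-SVP (with p functions on hydrogen) in a conductor-like polarizable continuum model of water. On the same geometries the more reliable ωB97M-V/def2-TZVP puts this step's reaction energy about 8 kcal/mol higher than B3LYP-D3(BJ)/ma-def2-SVP does, which would make it about -38 kcal/mol. ωB97M-V/def2-TZVP also gives this step a barrier of 21.9 kcal/mol, though there it is not clearly the better level.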